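`CCC[CH2:4][OH:1].CCC[N:5]=[CH2:3]>>CCC[CH:4]=[O:1].CCC[NH:5][CH3:3]`

`CCC[CH2:4][OH:1].C1CC1[N:5]=[CH2:3]>>CCC[CH:4]=[O:1].C1CC1[NH:5][CH3:3]`

As drawn, from left to right, either reaction is an uncatalysed transfer of two hydrogens from an alcohol to an imine.

In both the propyl member and the cyclopropyl member the alcohol is the same: a straight chain of four carbons, with C4 at its end carrying the hydroxyl oxygen O1. Two hydrogens take part, H1 on O1 and H4 on C4. The imine in each member has a methylene end, C3, double-bonded to N5. The same bonds change in both reactions. H4-C3 forms and H4-C4 breaks, which places H4 on the imine carbon. H1-N5 forms and O1-H1 breaks, which places H1 on the imine nitrogen. C4-O1 rises to a double bond, and C3-N5 drops to a single bond. The one group that is changed stands directly on N5, a reacting atom that takes on a bond to hydrogen. The propyl member has an open chain of three carbons there. The cyclopropyl member has a ring of three carbons there, joined through one ring carbon. Both reactions give the aldehyde `CCCC=O`. The imine ends as an amine with C3 as a methyl group on N5: `CCCNC` in the propyl member and `CNC1CC1` in the cyclopropyl member.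

The two barriers have the same kind of zero: the separated molecules; all barriers here are electronic energies from one level, B3LYP-D3(BJ)/def2-SVP; no structure is optimised anew in the solvent model: the geometries are the gas-phase ones; a gap is called only where it is larger than 1.0 kcal/mol.

In the gas phase the calculation gives 18.3 kcal/mol for the propyl member and 19.2 kcal/mol for the cyclopropyl member, a gap of 0.9 kcal/mol: too close to call.

In a conductor-like polarizable continuum model of toluene, the propyl member has a barrier of 19.0 kcal/mol and the cyclopropyl member one of 20.1 kcal/mol, a gap of 1.1 kcal/mol with the propyl member as the lower.

The propyl member's barrier moves by +0.7 kcal/mol from the gas phase to the conductor-like model of toluene, the cyclopropyl member's by +0.9 kcal/mol; with its sign, as the cyclopropyl member's barrier less the propyl member's, the gap reads +0.9 kcal/mol and then +1.1 kcal/mol: a move of 0.2 kcal/mol.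

For the 192 pairs counted in this class, which 189 reactions make up, the median size of a barrier's move is 0.8 kcal/mol, that of a gap's move 0.2 kcal/mol; 0.4 kcal/mol or less is the move of eight gaps in ten; the order that is called in the gas phase, in 103 pairs, stands in the conductor-like model of toluene in 88, is turned round in none and is too close to call in 15; this pair is one of those counted.

When a further pair of the class is taken up, the gap in the conductor-like model of toluene is estimated as the gap in the gas phase, plus or minus 0.4 kcal/mol in eight cases of ten; a barrier by itself moves by 0.8 kcal/mol in the median, at least twice as far as a gap (0.2 kcal/mol); these numbers leave aside how near the continuum model comes to the truth.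

This pair's gap moves by 0.2 kcal/mol, within the allowance of 0.4 kcal/mol; in the gas phase the two are too close to call; in the conductor-like model of toluene the propyl member has the lower barrier.

How often such an estimate holds was counted on some computed cases of the class; for further cases it may hold less often.

On the same geometries the more reliable ωB97M-V/def2-TZVP gives gas-phase barriers of 29.3 kcal/mol for the propyl member and 29.6 kcal/mol for the cyclopropyl member.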